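Start with what the drawing gives. The azide `C[Si](C)(C)[N:3]=[N+:6]=[N-:4]` carries the trimethylsilyl group on N3, N6 is the central nitrogen with the formal plus charge, and N4 is the bare terminal nitrogen with the formal minus charge. The alkyne `Fc1cc(F)cc([C:1]#[CH:5])c1` carries a difluorophenyl ring on C1, with the two fluorines meta to that carbon, and C5 has just its hydrogen. Both reacting partners have one substituted end and one unsubstituted end, so they can meet in two orientations.

Each orientation closes a product ring of five atoms from N3, N6, N4, C1 and C5, and two bonds form each time. Nothing is drawn as breaking: N3-N6, N6-N4 and C1-C5 all stay in the product ring. The silyl group stays on N3 and the aryl ring stays on C1.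

The fork lies in the pairing. On the substituted carbon at substituted nitrogen path, N3-C1 and N4-C5 form, and the silyl group and the aryl ring end up on neighbouring ring atoms: `C[Si](C)(C)[N:3]=[N+:6]=[N-:4].Fc1cc(F)cc([C:1]#[CH:5])c1>>C[Si](C)(C)[n:3]1[n:6][n:4][cH:5][c:1]1-c1cc(F)cc(F)c1`. On the substituted carbon at terminal nitrogen path, N3-C5 and N4-C1 form, and C5 stands between N3 and C1 in the ring: `C[Si](C)(C)[N:3]=[N+:6]=[N-:4].Fc1cc(F)cc([C:1]#[CH:5])c1>>C[Si](C)(C)[n:3]1[n:6][n:4][c:1](-c2cc(F)cc(F)c2)[cH:5]1`.

What is open? How far have the new bonds come at each transition state? How high is each barrier? Do the two paths differ in charge at the reacting atoms?

Some bookkeeping for the bonds: charges are IAO charges and bond orders are Wiberg bond orders in the IAO basis, at B3LYP-D3(BJ)/def2-SVP. Take the pairing with silyl and aryl side by side. N3-C1 stands at 22% of its change in bond order at the transition state of the substituted carbon at substituted nitrogen path, and N4-C5 stands at 27% of its change in bond order. Now the other pairing. N3-C5 stands at 25% of its change in bond order at the transition state of the substituted carbon at terminal nitrogen path, and N4-C1 stands at 22% of its change in bond order. Do these two bonds keep pace? In the calculation, N3-C5 and N4-C1 are about equally far along at the transition state of the substituted carbon at terminal nitrogen path. And where do the saddle points stand along their paths? Here the transition state is early in both paths.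

Now the heights. Unless something else is named, barriers are counted from the separated molecules and given in electronic energy, in the gas phase, at ωB97M-V/def2-TZVP//B3LYP-D3(BJ)/def2-SVP. As computed, from the substituted carbon at terminal nitrogen path to the substituted carbon at substituted nitrogen path the barrier in electronic energy above the separated molecules at ωB97M-V/def2-TZVP//B3LYP-D3(BJ)/def2-SVP in the gas phase goes down by 1.6 kcal/mol, from 21.9 kcal/mol to 20.3 kcal/mol. With both barriers in view, the substituted carbon at substituted nitrogen path is favoured over the substituted carbon at terminal nitrogen path, of the paths computed.

Next, the charges at the saddle points. On the azide end, the two paths are about the same in the charge on N3 and the charge on N4, all at the transition state. The alkyne carbons are the place to compare. One optimised structure has C1 with a charge of -0.02 e at the transition state of the substituted carbon at substituted nitrogen path and C5 with a charge of -0.20 e. Its rival has C1 with a charge of -0.06 e at the transition state of the substituted carbon at terminal nitrogen path and C5 with a charge of -0.18 e.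

The two products are different ring compounds, and each has its own energy. For these two, the reaction energy in electronic energy between the separate, relaxed molecules of the two sides at ωB97M-V/def2-TZVP//B3LYP-D3(BJ)/def2-SVP in the gas phase on the substituted carbon at substituted nitrogen path, -66.2 kcal/mol, is higher than that on the substituted carbon at terminal nitrogen path, -69.4 kcal/mol.

For my own comparison of barriers, the barrier in electronic energy above the separated molecules at B3LYP-D3(BJ)/def2-SVP in the gas phase on the substituted carbon at terminal nitrogen path, 16.6 kcal/mol, is higher than that on the substituted carbon at substituted nitrogen path, 14.0 kcal/mol.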